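Notes for later, azide plus vinyl sulfone: `N#CC[N:2]=[N+:3]=[N-:7].CS(=O)(=O)/[CH:5]=[CH:6]/C>>CS(=O)(=O)[C@H:5]1[N:7]=[N:3][N:2](CC#N)[C@@H:6]1C`.

Start with what sits on the reacting atoms. On the azide side, N2 carries the cyanomethyl group, a methylene bearing the cyano group, and the chain runs N2, N3, N7, with N7 as the terminal nitrogen. As drawn, N3 has the formal plus and N7 the formal minus. On the alkene side, C5 carries the methylsulfonyl group through its sulfur and C6 carries a methyl group. C5 and C6 have one hydrogen each on both sides of the arrow. The methylsulfonyl and methyl groups are drawn trans across C6-C5.

Now the product as drawn. C5 is bonded to N7 and C6 to N2, so N2-C6 and N7-C5 are the new bonds, and two bonds form. The carbon with the sulfonyl group therefore ends up on the terminal nitrogen, and the carbon with the methyl group on the nitrogen that carries cyanomethyl. That puts the methyl and cyanomethyl groups on neighbouring ring atoms, C6 and N2. The product ring is five-membered: C5, N7, N3, N2, C6. C6-C5 drops to a single bond, and N2-N3 drops to a single bond. N3-N7 is drawn double on both sides of the arrow. The formal charges on N3 and N7 are gone in the product, which is neutral at every atom as drawn. The cyano group and the sulfonyl oxygens carry no label.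

At the saddle point the reacting atoms N2, N3, N7, C5 and C6 form a ring of five. How high is that saddle point?

Energies are electronic, at B3LYP-D3(BJ)/def2-SVP; the barrier is counted from the complex of the two partners; each number in a solvent rests on single points at the gas-phase geometries and is set against the gas phase; 0.5 kcal/mol or less counts as about the same.

The calculation finds a barrier of 21.2 kcal/mol in the gas phase for closing this ring.

The conductor-like model lowers the barrier by 1.2 kcal/mol in acetonitrile and lowers it by 0.6 kcal/mol in toluene.

SMD lowers the barrier by 1.9 kcal/mol in acetonitrile and lowers it by 1.2 kcal/mol in toluene.

For acetonitrile SMD leaves the barrier 0.7 kcal/mol below the conductor-like model's, the larger of the two gaps between the models.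

Charges are IAO charges.

The labelled atoms are N2, N3 and N7 of the azide and C5 and C6 of the alkene, where N2-C6 and N7-C5 form and N2-N3 and C6-C5 drop to single bonds.

At the transition state the labelled atoms bear 0.24 e less charge, signs aside, than at the reactant end of the path.

Take 100 steps computed alike whose labelled atoms bear over 0.10 e less charge, signs aside, at the transition state: acetonitrile in the conductor-like model lowers the barrier in 31 of them, leaves it about the same in 36 and raises it in 33; this step is among the 31 with the lower barrier; in SMD acetonitrile lowers this step's barrier.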